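Let us put the step on the board and read off the bonds that have to be made: `C/[N+:2]([O-:5])=[CH:8]/c1ccccc1Cl.C/[CH:1]=[CH:4]/C=O>>C[N:2]1[O:5][C@H:4](C=O)[C@@H:1](C)[C@@H:8]1c1ccccc1Cl`. C8-C1 forms and O5-C4 forms, and these are the two new bonds. In the same step C8-N2 drops to a single bond, and C1-C4 drops to a single bond. The product carries a ring of five atoms, with N2, O5, C4, C1 and C8 as its members. The step drawn here, read from left to right, is a 1,3-dipolar cycloaddition of a nitrone to an alkene. The saddle point we have in front of us is the exo one, and s-cis at the formyl group.

How high is this barrier? And when somebody quotes "the barrier", which number do we write down? What happens to that number when we change the kind of energy, the level or the medium?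

We begin by fixing a convention: unless something else is named, an energy here is an electronic energy at ωB97M-V/def2-TZVP on geometries from B3LYP-D3(BJ)/def2-SVP in the gas phase and a barrier is counted from the separated molecules. The calculation gives a barrier of 15.2 kcal/mol in electronic energy above the separated molecules at ωB97M-V/def2-TZVP//B3LYP-D3(BJ)/def2-SVP in the gas phase.

Now we walk through the kinds of energy, one at a time. With zero-point energy in the count, we write a barrier of 16.5 kcal/mol in electronic energy with zero-point energy above the separated molecules at ωB97M-V/def2-TZVP//B3LYP-D3(BJ)/def2-SVP in the gas phase. Enthalpy comes next, and the board gets a barrier of 15.9 kcal/mol in enthalpy above the separated molecules at ωB97M-V/def2-TZVP//B3LYP-D3(BJ)/def2-SVP in the gas phase. For free energy with plain harmonic vibrations, we have a barrier of 30.1 kcal/mol in free energy (harmonic, 1 atm) above the separated molecules at ωB97M-V/def2-TZVP//B3LYP-D3(BJ)/def2-SVP in the gas phase.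

A word on the soft vibrations: in Grimme's treatment of low modes, each vibration's entropy lies between that of a harmonic oscillator and that of a free rotor, the softer the vibration the closer to the rotor, while zero-point energy and enthalpy stay harmonic. With low modes handled that way, we note a barrier of 30.7 kcal/mol in free energy (low modes after Grimme, 1 atm) above the separated molecules at ωB97M-V/def2-TZVP//B3LYP-D3(BJ)/def2-SVP in the gas phase. Now we change the standard state, and the two free energies become a barrier of 28.2 kcal/mol in free energy (harmonic, 1 M) above the separated molecules at ωB97M-V/def2-TZVP//B3LYP-D3(BJ)/def2-SVP in the gas phase and a barrier of 28.8 kcal/mol in free energy (low modes after Grimme, 1 M) above the separated molecules at ωB97M-V/def2-TZVP//B3LYP-D3(BJ)/def2-SVP in the gas phase.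

Next we hold the geometries still and change the level. One set of structures, the saddle point and the minima on both sides as optimised at B3LYP-D3(BJ)/def2-SVP, gives a barrier in electronic energy above the separated molecules in the gas phase of 9.9 kcal/mol at B3LYP-D3(BJ)/def2-SVP, 22.4 kcal/mol at B3LYP/6-31G(d), 16.9 kcal/mol at B3LYP-D3(BJ)/def2-TZVP, 11.5 kcal/mol at M06-2X/6-31G(d) and 15.2 kcal/mol at ωB97M-V/def2-TZVP. Each of these can also be set against the level of the geometries themselves. Taking them in turn, from B3LYP-D3(BJ)/def2-SVP to B3LYP/6-31G(d)//B3LYP-D3(BJ)/def2-SVP the barrier, counted from the separated molecules, rises by 12.5 kcal/mol; both barriers are in electronic energy in the gas phase. Next, from B3LYP-D3(BJ)/def2-SVP to B3LYP-D3(BJ)/def2-TZVP//B3LYP-D3(BJ)/def2-SVP the barrier, counted from the separated molecules, rises by 7.0 kcal/mol; both barriers are in electronic energy in the gas phase. And from B3LYP-D3(BJ)/def2-SVP to M06-2X/6-31G(d)//B3LYP-D3(BJ)/def2-SVP the barrier, counted from the separated molecules, rises by 1.6 kcal/mol; both barriers are in electronic energy in the gas phase.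

Last comes the medium, with two solvents and two continuum models on the board. The barrier, counted from the separated molecules, rises by 2.5 kcal/mol on the way from the gas phase into a conductor-like polarizable continuum model of acetonitrile, at B3LYP-D3(BJ)/def2-SVP, in electronic energy. Likewise, the barrier, counted from the separated molecules, rises by 2.8 kcal/mol on the way from the gas phase into the SMD (solvation model based on density) continuum model of acetonitrile, at B3LYP-D3(BJ)/def2-SVP, in electronic energy. For the other solvent, the barrier, counted from the separated molecules, rises by 1.4 kcal/mol on the way from the gas phase into a conductor-like polarizable continuum model of toluene, at B3LYP-D3(BJ)/def2-SVP, in electronic energy. And the barrier, counted from the separated molecules, rises by 2.8 kcal/mol on the way from the gas phase into the SMD (solvation model based on density) continuum model of toluene, at B3LYP-D3(BJ)/def2-SVP, in electronic energy.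

Where does the step lead? We record a reaction energy of -9.6 kcal/mol in electronic energy between the minima at the two ends of the path at B3LYP-D3(BJ)/def2-SVP in the gas phase. We also record a reaction energy of -20.0 kcal/mol in electronic energy between the minima at the two ends of the path at ωB97M-V/def2-TZVP//B3LYP-D3(BJ)/def2-SVP in the gas phase.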